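As drawn in `FC(F)[C:1](=[CH2:9])[N-:8][N+:3]#[C:6]c1ccccc1>>FC(F)[C:1]1=[N:8][N:3]=[C:6](c2ccccc2)[CH2:9]1`, C1 carries a difluoromethyl group and C6 carries a phenyl ring, while C9 is a methylene end with nothing on it but its two hydrogens. N8 and N3 bear no groups at all. The reactant is an open chain of five heavy atoms, running C9, C1, N8, N3, C6, with the phenyl ring hanging off the far end. Its formal charges sit side by side: minus on N8, plus on N3. Worth keeping straight for later: C1 is the branch point, bonded to C9, N8 and the difluoromethyl carbon, and C6 has only N3 and the phenyl ring as neighbours. The two ends of the chain meet: C6-C9 forms, and a ring closes. In the same step C1-C9 drops to a single bond, N8-C1 rises to a double bond, and C6-N3 goes from triple to double. The product is neutral, with both formal charges gone, and its new ring has five atoms, two of them adjacent nitrogens.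

Of this reaction's class 34 reactions are computed by us and summarised on a card (the numbers of one class's reactions, counted together); each is, as drawn, a 1,5-electrocyclisation of an N-vinyl nitrile imine; they all start from an N-vinyl nitrile imine with phenyl on the nitrile carbon and a group on the vinyl carbon that bears nitrogen. Electronic energies throughout, at ωB97M-V/def2-TZVP//B3LYP-D3(BJ)/def2-SVP in the gas phase; barriers are measured from the minimum at the reactant end of the path. Half of the card's barriers lie under 13.3 kcal/mol, half over it; the middle eight tenths reach from 11.8 kcal/mol to 14.4 kcal/mol. The card's test on itself: each member is left out in turn and given the median of the others; the mean absolute error is 0.8 kcal/mol, and 91% of the estimates lie within two kcal/mol. The card's estimate for this reaction, made without it, comes to 13.3 kcal/mol. The calculation on this reaction itself puts the barrier at 14.2 kcal/mol. Against the card's middle eight tenths this barrier lies inside the span. The estimate is 0.9 kcal/mol too low; this miss is about as large as the card's mean error, 0.8 kcal/mol. At the saddle point, for C6-C9 the card's middle eight tenths run from 2.39 Å to 2.45 Å, the card's estimate is 2.42 Å, the calculated length 2.41 Å.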